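`C[O:1][CH3:4].[H]/[N:9]=[C:5](/C)CC`

Two bonds have to be made, N9-C4 and C5-O1, and one has to be broken, C4-O1, in `C[O:1][CH3:4].[H]/[N:9]=[C:5](/C)CC>>CC[C:5](C)([NH:9][CH3:4])[O:1]C`. The bonds that change in this step: a carbon-nitrogen bond forms, a carbon-oxygen bond forms, a carbon-oxygen bond breaks and a carbon-nitrogen double bond becomes a single bond; the members of its class, steps that start from two molecules, drawn from a public data set and recomputed here, share this pattern. The class takes in which changing bonds share an atom and leaves out all else in a structure; in size the members go up to 10 non-hydrogen atoms. One reactant is dimethyl ether: the oxygen O1 carries two methyl groups, and C4 is the carbon of one of them, bearing three hydrogens and bonded to O1 as its sole non-hydrogen neighbour. The other reactant is the imine of butanone. Its carbon C5 carries a methyl group and an ethyl group and is doubly bonded to N9, and N9 bears one hydrogen. Neither reactant contains a drawn ring or a formal charge. C4-O1 breaks and N9-C4 forms, so the methyl group of C4 is bonded to N9 in the product. C5-O1 forms at the imine carbon, and C5-N9 drops to a single bond. In the product, N9 bears C5, the methyl group of C4 and one hydrogen, while O1 bears C5 and its remaining methyl group. C5 now has four single bonds, to N9, O1, the methyl group and the ethyl group. At the saddle point, the reacting atoms N9, C4, O1 and C5 form a ring of four atoms, with the four changing bonds as its sides. One level throughout, B3LYP-D3(BJ)/def2-SVP, geometries and harmonic frequencies included; 298.15 K, ideal gases at 1 atm each; in this class two molecules meet at the saddle point; each barrier is taken from the separated molecules. Zero-point energy, thermal enthalpy and entropy all change on the way up; the first two changes, and minus the temperature times the third, make the electronic barrier a free energy of activation. This step's barrier is 72.6 kcal/mol in electronic energy and 83.5 kcal/mol in free energy: a correction of +10.9 kcal/mol. At the saddle point the two partners travel and tumble as one body; the free motion that is lost shows in the entropy term, +11.9 kcal/mol by itself. 65 of this class's steps give a median correction of +12.3 kcal/mol; their middle four fifths span +10.7 kcal/mol to +14.0 kcal/mol; the step told here lies inside that range. A margin of 1.7 kcal/mol around the electronic barrier plus 12.3 kcal/mol took in at least four in five of these steps: keep it for a further step. Checked on this step itself: 84.9 kcal/mol from the rule, 83.5 kcal/mol from the calculation, a distance of 1.4 kcal/mol, inside the margin.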